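The ring where the bonds change has five atoms, and I read them off the reaction as drawn: `CC(=O)[C:6]#[N+:9][O-:1].CC(C)(C)[C:8]#[C:4]C>>CC(=O)[c:6]1[n:9][o:1][c:8](C(C)(C)C)[c:4]1C`. Going round, I pass C6, N9, O1, C8 and C4, and I come back to C6. C6, N9 and O1 belong to `CC(=O)[C:6]#[N+:9][O-:1]`. C8 and C4 belong to `C[C:4]#[C:8]C(C)(C)C`. C6 carries the acetyl group. C8 carries the tert-butyl group, and C4 carries the methyl group. Two bonds form: C6-C4 and O1-C8. The product is a five-membered ring with all three groups still in place.

The step drawn here, read from left to right, is a 1,3-dipolar cycloaddition of a nitrile oxide to an alkyne.

Now I want a number for the climb. What do I mean by the barrier? Which kind of energy do I quote, at which level, in which medium? How far does the number move with each choice? I take these in turn.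

I fix the convention now. The level is ωB97M-V/def2-TZVP//B3LYP-D3(BJ)/def2-SVP in the gas phase and the energies are given in electronic energy, unless something else is named; a barrier is counted from the complex of the two partners. Bare electronic energy is my starting line. The saddle point carries a barrier of 19.9 kcal/mol in electronic energy above the complex of the two partners at ωB97M-V/def2-TZVP//B3LYP-D3(BJ)/def2-SVP in the gas phase.

I go through the other kinds of energy one at a time. Zero-point energy comes next, and with it I have a barrier of 19.8 kcal/mol in electronic energy with zero-point energy above the complex of the two partners at ωB97M-V/def2-TZVP//B3LYP-D3(BJ)/def2-SVP in the gas phase. Enthalpy is the next kind, with a barrier of 18.8 kcal/mol in enthalpy above the complex of the two partners at ωB97M-V/def2-TZVP//B3LYP-D3(BJ)/def2-SVP in the gas phase.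

Next I want the quantity that enters the rate of the step: the gap between the saddle point and its starting minimum, with all thermal terms at a set temperature counted in. For this I write down a barrier of 22.8 kcal/mol in free energy (harmonic, 1 atm) above the complex of the two partners at ωB97M-V/def2-TZVP//B3LYP-D3(BJ)/def2-SVP in the gas phase. At the level of the geometry, going from electronic energy to free energy (harmonic, 1 atm) at B3LYP-D3(BJ)/def2-SVP in the gas phase raises the barrier, counted from the complex of the two partners, by 2.9 kcal/mol.

What about the treatment of low modes? I note a barrier of 21.3 kcal/mol in free energy (low modes after Grimme, 1 atm) above the complex of the two partners at ωB97M-V/def2-TZVP//B3LYP-D3(BJ)/def2-SVP in the gas phase. At the level of the geometry, going from electronic energy to free energy (low modes after Grimme, 1 atm) at B3LYP-D3(BJ)/def2-SVP in the gas phase raises the barrier, counted from the complex of the two partners, by 1.4 kcal/mol.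

The standard state is my last choice of this sort. I write down a barrier of 22.8 kcal/mol in free energy (harmonic, 1 M) above the complex of the two partners at ωB97M-V/def2-TZVP//B3LYP-D3(BJ)/def2-SVP in the gas phase and a barrier of 21.3 kcal/mol in free energy (low modes after Grimme, 1 M) above the complex of the two partners at ωB97M-V/def2-TZVP//B3LYP-D3(BJ)/def2-SVP in the gas phase.

Now I hold the structures still and change the method. Keeping the structures of the saddle point and of the minima on both sides as B3LYP-D3(BJ)/def2-SVP gave them, the barrier in electronic energy above the complex of the two partners in the gas phase is 17.0 kcal/mol at B3LYP-D3(BJ)/def2-SVP, 16.1 kcal/mol at B3LYP/6-31G(d), 15.3 kcal/mol at B3LYP-D3(BJ)/6-31G(d), 20.8 kcal/mol at M06-2X/6-311+G(d,p) and 19.9 kcal/mol at ωB97M-V/def2-TZVP. I check each shift against the level of the geometry. In electronic energy in the gas phase, the change from B3LYP-D3(BJ)/def2-SVP to B3LYP/6-31G(d)//B3LYP-D3(BJ)/def2-SVP moves the barrier, counted from the complex of the two partners, by 0.9 kcal/mol, which counts as about the same. Next, in electronic energy in the gas phase, the change from B3LYP-D3(BJ)/def2-SVP to B3LYP-D3(BJ)/6-31G(d)//B3LYP-D3(BJ)/def2-SVP lowers the barrier, counted from the complex of the two partners, by 1.7 kcal/mol. Then, in electronic energy in the gas phase, the change from B3LYP-D3(BJ)/def2-SVP to M06-2X/6-311+G(d,p)//B3LYP-D3(BJ)/def2-SVP raises the barrier, counted from the complex of the two partners, by 3.8 kcal/mol.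

Solvent comes last. I take two continuum models for each of two solvents. Going from the gas phase to a conductor-like polarizable continuum model of acetonitrile at B3LYP-D3(BJ)/def2-SVP, in electronic energy, raises the barrier, counted from the complex of the two partners, by 1.1 kcal/mol. With the second model, going from the gas phase to the SMD (solvation model based on density) continuum model of acetonitrile at B3LYP-D3(BJ)/def2-SVP, in electronic energy, raises the barrier, counted from the complex of the two partners, by 1.1 kcal/mol. For the other solvent, going from the gas phase to a conductor-like polarizable continuum model of toluene at B3LYP-D3(BJ)/def2-SVP, in electronic energy, moves the barrier, counted from the complex of the two partners, by 0.6 kcal/mol, which counts as about the same. With its second model, going from the gas phase to the SMD (solvation model based on density) continuum model of toluene at B3LYP-D3(BJ)/def2-SVP, in electronic energy, moves the barrier, counted from the complex of the two partners, by 0.7 kcal/mol, which counts as about the same.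

Where does the step lead? The path ends with a -73.5 kcal/mol reaction energy in electronic energy between the minima at the two ends of the path at B3LYP-D3(BJ)/def2-SVP in the gas phase. The step closes with a -79.6 kcal/mol reaction energy in electronic energy between the minima at the two ends of the path at ωB97M-V/def2-TZVP//B3LYP-D3(BJ)/def2-SVP in the gas phase.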